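`COC(=O)Oc1ccc[c:6]([O:1]/[C:5](C(F)(F)F)=[N:9]/C)c1`

On the drawing, C5 carries a trifluoromethyl group, a double bond to N9 and a single bond to O1. N9 carries a methyl group. O1 links C5 to C6, a carbon of the benzene ring, and the methyl carbonate group stands on that ring meta to C6. The step as drawn is `COC(=O)Oc1ccc[c:6]([O:1]/[C:5](C(F)(F)F)=[N:9]/C)c1>>COC(=O)Oc1ccc[c:6]([N:9](C)[C:5](C(F)(F)F)=[O:1])c1`. As drawn, from left to right, this step is a Chapman rearrangement. Between the two sides, C6-N9 forms and C6-O1 breaks, so the ring moves from O1 to N9. O1-C5 rises to a double bond and C5-N9 drops to a single bond.

From these structures the forecaster reasoned that C6 would have to be bound to both O1 and N9, with C5 bridging the two. It expected that arrangement to be the main cost of the step, and it expected a high barrier. The forecaster argued that the trifluoromethyl group would make N9 a weaker donor, but it also argued that the group would lower the transition state by destabilizing the starting material. The carbonate ester should give only mild help, since from its meta position it could not delocalize negative charge. The forecaster expected C6-N9 to form first while the ring took up partial negative charge, and it expected C6-O1 to break only then. The path should run in two stages, with a soft region ahead of the loss of O1. The forecaster concluded that the transition state would sit midway between the two ends, with both bonds part made and part broken.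

Now for the calculation. Unless the sentence names something else, read every energy as electronic energy at B3LYP-D3(BJ)/def2-SVP in the gas phase and every barrier as measured from the minimum at the reactant end of the path. By bond order is meant the Wiberg bond order in the IAO basis, by charge the IAO charge.

Where does the transition state lie? The transition state is reached at 47% of the stretch of the path in which the bonds change. The atoms to watch are C6, N9 and O1: 47% of the way along the stretch of the path in which the bonds change, the electronic energy at B3LYP-D3(BJ)/def2-SVP in the gas phase lies 43.1 kcal/mol above the minimum at the reactant end of the path; C6-N9 measures 1.91 Å (bond order 0.46), C6-O1 measures 1.79 Å (0.51). The blind forecast that the transition state would be central holds: early or late is judged here by the bond orders: on average the two forming and breaking bonds have come 47% of their way at the transition state (early under 40%, late over 60%), which makes it central; the place on the way, in per cent of the stretch, is a second measure.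

How high is the climb? The calculation arrives at a 43.5 kcal/mol barrier in electronic energy above the minimum at the reactant end of the path at ωB97M-V/def2-TZVP//B3LYP-D3(BJ)/def2-SVP in the gas phase. Next to it stands a 43.1 kcal/mol barrier in electronic energy above the minimum at the reactant end of the path at B3LYP-D3(BJ)/def2-SVP in the gas phase. The blind forecast of 36.0 kcal/mol for the barrier in electronic energy above the minimum at the reactant end of the path at B3LYP-D3(BJ)/def2-SVP in the gas phase turned out 7.1 kcal/mol too low.

What of the timing at C6? C6-N9 is half changed at 49% of the stretch of the path in which the bonds change, and C6-O1 is half changed at 49% of that stretch. The blind forecast that C6-N9 would change before C6-O1 along the path stays open: the calculation does not settle it. Concerning the shape of the path, the forecast that the path would run in two stages does not hold: the path runs in one stage.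

Look once more at C6 with N9 and O1: 98% of the way along the stretch of the path in which the bonds change, the electronic energy at B3LYP-D3(BJ)/def2-SVP in the gas phase lies 5.8 kcal/mol above the minimum at the reactant end of the path; C6-N9 measures 1.53 Å (bond order 0.92), C6-O1 measures 2.23 Å (0.04). At 98% of that stretch the path is not yet at its end: the energy there lies 25.4 kcal/mol above the minimum at the product end of the path. The step has a reaction energy that comes to -19.6 kcal/mol in electronic energy between the minima at the two ends of the path at B3LYP-D3(BJ)/def2-SVP in the gas phase.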